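Question: for the reaction `Fc1ccccc1[C:6]#[N+:1][S-:8].FC(F)(F)[C:7]#[CH:4]>>Fc1ccccc1-[c:6]1[n:1][s:8][cH:4][c:7]1C(F)(F)F`, how high is the barrier, and where on the path does the transition state lie?

Two bonds have to be made, C6-C7 and S8-C4, and none has to be broken outright. C6-N1 and C7-C4 are the other two bonds in play: each is drawn as a triple bond in the reactants and as a bond of the ring in the product.

The labelled structures show what each partner brings. In `Fc1ccccc1[C:6]#[N+:1][S-:8]` the atoms C6, N1 and S8 form a chain of three, with a formal plus charge on N1 and a formal minus charge on S8. C6 also carries a benzene ring with a fluorine on the carbon next to the point of attachment. In `FC(F)(F)[C:7]#[CH:4]` C7 carries the trifluoromethyl group and C4 carries the one hydrogen. The two ends of the chain, C6 and S8, are the atoms that gain new partners: C6 is joined to C7, the carbon with the trifluoromethyl group, and S8 is joined to C4, the carbon with the hydrogen. That gives `Fc1ccccc1-[c:6]1[n:1][s:8][cH:4][c:7]1C(F)(F)F`. Its new ring has five atoms: one nitrogen, one sulfur and three carbons. The fluorinated benzene ring and the trifluoromethyl group stand on neighbouring ring carbons, C6 and C7, and the hydrogen stands on C4, next to S8. The product as drawn carries no formal charges.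

As drawn, from left to right, this step is a 1,3-dipolar cycloaddition of a nitrile sulfide to an alkyne.

Several things are open. How many stages does the path have? What lengths and bond orders do the two new bonds show along it? Where does the transition state lie, and how high is the barrier?

For the answer, energies are given in electronic energy at B3LYP-D3(BJ)/def2-SVP in the gas phase, unless something else is named, and a barrier is counted from the complex of the two partners. Likewise, bond orders are Wiberg bond orders in the IAO basis.

The path has a single stage.

The atoms to look at along the path are the two pairs that have to join, C6 with C7 and S8 with C4, and at 25% of the stretch of the path in which the bonds change the electronic energy at B3LYP-D3(BJ)/def2-SVP in the gas phase is 11.8 kcal/mol above the complex of the two partners, with C6-C7 at 2.44 Å (bond order 0.17), S8-C4 at 2.62 Å (0.25).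

Now to the transition state itself. The transition state comes at 27% of the stretch of the path in which the bonds change. Judged by how far the bond changes have come, the transition state is early.

How high is it? The calculation gives a barrier of 11.8 kcal/mol in electronic energy above the complex of the two partners at B3LYP-D3(BJ)/def2-SVP in the gas phase. Beside it stands a barrier of 13.6 kcal/mol in electronic energy above the complex of the two partners at ωB97M-V/def2-TZVP//B3LYP-D3(BJ)/def2-SVP in the gas phase.

Next come the same two pairs of atoms on the product side of the stretch. There, at 98% of the stretch of the path in which the bonds change the electronic energy at B3LYP-D3(BJ)/def2-SVP in the gas phase is 59.4 kcal/mol below the complex of the two partners, with C6-C7 at 1.49 Å (bond order 1.15), S8-C4 at 1.85 Å (1.15).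

At 98% of that stretch the path is not yet at its end: the energy there lies 15.1 kcal/mol above the minimum at the product end of the path. The step as a whole has a reaction energy in electronic energy between the minima at the two ends of the path at B3LYP-D3(BJ)/def2-SVP in the gas phase that comes to -74.5 kcal/mol. On the same geometries the more reliable ωB97M-V/def2-TZVP gives this step a reaction energy of -84.1 kcal/mol.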